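How high is the barrier in this step? I start from the drawing: `CC(C)(C)C[C@:7]1([Br:8])[N:9]=[N:4]1>>CC(C)(C)C[C:7][Br:8].[N:9]#[N:4]`. As drawn, from left to right, this step is a loss of dinitrogen from a diazirine to a carbene.

I read the left side atom by atom. C7 sits in a three-membered ring with N9 and N4. N9 and N4 share a double bond. C7 also carries Br8 and a methylene group, and that methylene group bears a tert-butyl group. On the right, C7 keeps Br8 and the methylene group. N9 and N4 leave as a separate molecule with a triple bond between them. Two bonds have to break: C7-N9 and C7-N4. I have my questions now. How long are those two bonds at the saddle point? How far has each one come there? Where does the charge go? Where does the step end?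

Geometry comes first. In the optimised reactant I find a C7-N9 distance of 1.45 Å at the reactant end of the path and a C7-N4 distance of 1.45 Å. The transition state has lengths of 1.78 Å for C7-N9 and 2.08 Å for C7-N4 at the transition state. It is a true saddle point, with a single imaginary frequency of 495i cm-1.

Now I need a measure of progress. Charges are IAO charges and bond orders are Wiberg bond orders in the IAO basis, at B3LYP-D3(BJ)/def2-SVP. C7-N9 stands at 37% of its change in bond order at the transition state, and C7-N4 stands at 49% of its change in bond order. The two breaking bonds have made 43% of their change in bond order on average. Where does that place the saddle point between the two ends? This is a central transition state. What about N9-N4 and C7-Br8? The calculation has a bond order of 2.42 for N9-N4 at the transition state and a bond order of 1.12 for C7-Br8.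

Next, the charge. A lone value tells me little, so I compare each atom with itself. The ring carbon comes first: the calculation has C7 with a charge of 0.10 e at the reactant end of the path and C7 with a charge of -0.10 e at the transition state. I turn to the nitrogens. For one I note N9 with a charge of -0.07 e at the reactant end of the path and N9 with a charge of 0.01 e at the transition state. For the other I note N4 with a charge of -0.06 e at the reactant end of the path and N4 with a charge of -0.06 e at the transition state.

Does the path pause anywhere between its ends? The path runs in one stage.

I am ready for the energies. The level is ωB97M-V/def2-TZVP//B3LYP-D3(BJ)/def2-SVP in the gas phase and the energies are given in electronic energy, unless something else is named; a barrier is counted from the minimum at the reactant end of the path. For the climb, the calculation gives a barrier in electronic energy above the minimum at the reactant end of the path at ωB97M-V/def2-TZVP//B3LYP-D3(BJ)/def2-SVP in the gas phase that comes to 34.8 kcal/mol. Where does the step end? The calculation closes with a reaction energy in electronic energy between the minima at the two ends of the path at ωB97M-V/def2-TZVP//B3LYP-D3(BJ)/def2-SVP in the gas phase that comes to 6.1 kcal/mol.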